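Which bonds have to be made here, and which broken? Read them off the drawing: `CO[C:3](=[CH2:8])/[CH:6]=[CH:4]/C.N#C[C:7]#[C:2]C#N>>CO[C:3]1=[CH:6][C@H:4](C)[C:2](C#N)=[C:7](C#N)[CH2:8]1`. Two new bonds form, C8-C7 and C4-C2. C8 is the methylene end of the chain, C4 is the carbon with the methyl group, and C2 and C7 are the two alkyne carbons, each with a cyano group. Nothing breaks outright, but look at what happens to the bonds that stay: C8-C3 drops to a single bond, C6-C4 drops to a single bond, C3-C6 rises to a double bond, and C7-C2 drops to a double bond. The methoxy group stays on C3, now in a drawn ring of six atoms. As drawn, from left to right, this step is a Diels-Alder reaction with an alkyne as the dienophile.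

Where was the saddle point found? At B3LYP-D3(BJ)/def2-SVP, as were the minima on both sides, and at that saddle point the reacting atoms form a ring of six atoms. Every other level below is a single-point energy on those structures. Two questions are open. How high is the barrier at each level? And how far does the number differ from one level to the next?

One convention comes before any number: the setting, unless another is named: electronic energy, B3LYP-D3(BJ)/def2-SVP, the gas phase, with a barrier measured from the separated molecules.

What does the climb from the two molecules cost? The calculation gives a barrier of 6.1 kcal/mol above the separated molecules, in electronic energy at B3LYP-D3(BJ)/def2-SVP in the gas phase. And the two sides of the reaction? Between them lies a reaction energy of -65.8 kcal/mol between the separate, relaxed molecules of the two sides, in electronic energy at B3LYP-D3(BJ)/def2-SVP in the gas phase.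

Now keep the basis set and change the functional, which brings you to ωB97X-D/def2-SVP. Here you get a barrier of 9.8 kcal/mol above the separated molecules, in electronic energy at ωB97X-D/def2-SVP//B3LYP-D3(BJ)/def2-SVP in the gas phase. For the two sides, the entry is a reaction energy of -74.7 kcal/mol between the separate, relaxed molecules of the two sides, in electronic energy at ωB97X-D/def2-SVP//B3LYP-D3(BJ)/def2-SVP in the gas phase. What is the shift? From B3LYP-D3(BJ)/def2-SVP to ωB97X-D/def2-SVP//B3LYP-D3(BJ)/def2-SVP the barrier, counted from the separated molecules, rises by 3.7 kcal/mol; both barriers are in electronic energy in the gas phase.

Next, change the basis set as well and take M06-2X/def2-TZVP. The calculation now yields a barrier of 13.3 kcal/mol above the separated molecules, in electronic energy at M06-2X/def2-TZVP//B3LYP-D3(BJ)/def2-SVP in the gas phase. Its counterpart for the two sides is a reaction energy of -66.5 kcal/mol between the separate, relaxed molecules of the two sides, in electronic energy at M06-2X/def2-TZVP//B3LYP-D3(BJ)/def2-SVP in the gas phase. You can state the shift in the same way: from B3LYP-D3(BJ)/def2-SVP to M06-2X/def2-TZVP//B3LYP-D3(BJ)/def2-SVP the barrier, counted from the separated molecules, rises by 7.2 kcal/mol; both barriers are in electronic energy in the gas phase.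

Keep that basis set for the final functional, in ωB97M-V/def2-TZVP. You now read a barrier of 13.6 kcal/mol above the separated molecules, in electronic energy at ωB97M-V/def2-TZVP//B3LYP-D3(BJ)/def2-SVP in the gas phase. The two sides stand at a reaction energy of -70.4 kcal/mol between the separate, relaxed molecules of the two sides, in electronic energy at ωB97M-V/def2-TZVP//B3LYP-D3(BJ)/def2-SVP in the gas phase. And the shift here? From B3LYP-D3(BJ)/def2-SVP to ωB97M-V/def2-TZVP//B3LYP-D3(BJ)/def2-SVP the barrier, counted from the separated molecules, rises by 7.5 kcal/mol; both barriers are in electronic energy in the gas phase.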